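A: What happens in this radical step, `c1(Cl)c[c:7]c(c(Br)c1)N(C[CH:2]=[CH2:5])C(CSc1nccnc1-c1c(cccc1)Cl)=O>>c1(c(Cl)cccc1)-c1nccnc1SCC(N1C[C@@H:2]([CH2:5])[c:7]2c1c(cc(c2)Cl)Br)=O`, and what does it cost?

B: How much does it cost C7, the radical carbon on the benzene ring, to bond to C2 of the allyl group? Let us read the drawing before any number. In kind, the step is an attack of an aryl radical on an allyl group that closes a five-membered ring. On the left, C7 is a ring carbon beside the carbon that bears the nitrogen. The other neighbour of that nitrogen-bearing carbon carries the bromine, and the chlorine sits across the ring from it. The nitrogen also carries the amide carbonyl group and the allyl group, whose methylene is joined to C2. C2 is doubly bonded to the terminal carbon C5. One bond forms, C2-C7. C5-C2 turns into a single bond, and the product carries its radical on C5, a methylene end.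

How far apart do C2 and C7 stand at the saddle point, and what has become of the double bond there? The computation returns C2-C7 of length 2.32 Å at the saddle point, with C5-C2 at 1.34 Å at the saddle point. The drawn double bond compares with C5-C2 of length 1.32 Å at the reactant end. Set beside these are a C2-C7 distance of 1.52 Å at the product end and a C5-C2 distance of 1.48 Å in the path's last minimum.

Now the energies, and with them comes the setting: gas-phase free energy (298 K and 1 atm, Grimme's treatment of low modes), with barriers counted from the path's first minimum. Behind the energies and coordinates stands a neural network potential, OrbMol v2. How high is the climb to that transition state? The step has a barrier that comes to 3.3 kcal/mol. And what is the balance of the whole step? Its computed balance is a -33.7 kcal/mol reaction energy between the minima at either end. The path was traced from a single starting conformer. The potential was fitted to ωB97M-V/def2-TZVPD.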